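`COC[CH2:8][OH:3].C/[N:1]=[CH:2]/c1cccnc1`

I start with the atoms that react. C8 carries O3, two hydrogens and a methoxymethyl group. O3 carries H3. In the other partner, N1 carries a methyl group and is double-bonded to C2. C2 carries one hydrogen and a pyridyl ring. I write the step out as drawn: `COC[CH2:8][OH:3].C/[N:1]=[CH:2]/c1cccnc1>>COC[CH:8]=[O:3].C[NH:1][CH2:2]c1cccnc1`.

As drawn, from left to right, this step is an uncatalysed transfer of two hydrogens from an alcohol to an imine.

I read the changes off the drawing. H8-C8 breaks and H8-C2 forms. O3-H3 breaks and H3-N1 forms. C8-O3 rises to a double bond. C2-N1 drops to a single bond.

What should the climb cost? The forecaster reasoned that the hydride would have to leave a carbon that was not strongly activated. It reasoned that a positive charge on the alcohol side and a negative charge on the imine side would have to pass through a fairly rigid cyclic structure. The pyridyl ring on C2 should make the imine a slightly poorer hydride acceptor. The methyl group on N1 should help the proton transfer a little.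

What should the step release? Oxidising the primary alcohol should cost energy. The forecaster reasoned that reducing the carbon-nitrogen double bond would give back somewhat more. The conjugation lost at the pyridyl ring should trim that gain. The forecaster expected a net release of energy.

Now I need real energies. The level is ωB97M-V/def2-TZVP//B3LYP-D3(BJ)/def2-SVP in the gas phase, the energies are given in electronic energy and a barrier is counted from the separated molecules, unless something else is named. The climb comes out as a barrier of 32.9 kcal/mol in electronic energy above the separated molecules at ωB97M-V/def2-TZVP//B3LYP-D3(BJ)/def2-SVP in the gas phase. The blind forecast of 42.0 kcal/mol for the barrier in electronic energy above the separated molecules at ωB97M-V/def2-TZVP//B3LYP-D3(BJ)/def2-SVP in the gas phase came out 9.1 kcal/mol too high.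

Next I ask where the count begins. The same saddle point also has a barrier of 37.8 kcal/mol in electronic energy above the complex of the two partners at ωB97M-V/def2-TZVP//B3LYP-D3(BJ)/def2-SVP in the gas phase. How far apart do the two zeros lie? Counted from the complex of the two partners the barrier in electronic energy at B3LYP-D3(BJ)/def2-SVP in the gas phase is 10.2 kcal/mol higher than counted from the separated molecules. The depth of the complex is no sharp number here: in a double-zeta basis close partners borrow each other's basis functions, and that lowers both the complex and the transition state by a few kcal/mol against the separated molecules.

Now I keep the geometries fixed and change the method. With the saddle point and the minima on both sides kept as optimised at B3LYP-D3(BJ)/def2-SVP, the barrier in electronic energy above the separated molecules in the gas phase comes to 22.7 kcal/mol at B3LYP-D3(BJ)/def2-SVP, 33.4 kcal/mol at M06-2X/6-311+G(d,p), 25.8 kcal/mol at PBE0-D3(BJ)/def2-TZVP, 26.6 kcal/mol at ωB97X-D/def2-SVP and 32.9 kcal/mol at ωB97M-V/def2-TZVP. I take the shifts one at a time. In electronic energy in the gas phase, the change from B3LYP-D3(BJ)/def2-SVP to M06-2X/6-311+G(d,p)//B3LYP-D3(BJ)/def2-SVP raises the barrier, counted from the separated molecules, by 10.7 kcal/mol. I go to the next method. In electronic energy in the gas phase, the change from B3LYP-D3(BJ)/def2-SVP to PBE0-D3(BJ)/def2-TZVP//B3LYP-D3(BJ)/def2-SVP raises the barrier, counted from the separated molecules, by 3.1 kcal/mol. One method remains. In electronic energy in the gas phase, the change from B3LYP-D3(BJ)/def2-SVP to ωB97X-D/def2-SVP//B3LYP-D3(BJ)/def2-SVP raises the barrier, counted from the separated molecules, by 3.9 kcal/mol.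

Last come the surroundings of the molecules. At B3LYP-D3(BJ)/def2-SVP, in electronic energy, a conductor-like polarizable continuum model of acetonitrile in place of the gas phase moves the barrier, counted from the separated molecules, by 0.2 kcal/mol: the two values count as about the same; at B3LYP-D3(BJ)/def2-SVP, in electronic energy, the SMD (solvation model based on density) continuum model of acetonitrile in place of the gas phase moves the barrier, counted from the separated molecules, by 0.0 kcal/mol: the two values count as about the same. I turn to the second solvent. At B3LYP-D3(BJ)/def2-SVP, in electronic energy, a conductor-like polarizable continuum model of toluene in place of the gas phase moves the barrier, counted from the separated molecules, by 0.1 kcal/mol: the two values count as about the same; at B3LYP-D3(BJ)/def2-SVP, in electronic energy, the SMD (solvation model based on density) continuum model of toluene in place of the gas phase moves the barrier, counted from the separated molecules, by 0.3 kcal/mol: the two values count as about the same.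

That leaves the place where the step leads. The path carries a reaction energy that comes to 3.6 kcal/mol in electronic energy between the minima at the two ends of the path at B3LYP-D3(BJ)/def2-SVP in the gas phase. It also carries a reaction energy that comes to 1.2 kcal/mol in electronic energy between the minima at the two ends of the path at ωB97M-V/def2-TZVP//B3LYP-D3(BJ)/def2-SVP in the gas phase. The step has a reaction energy that comes to 2.6 kcal/mol in electronic energy between the separate, relaxed molecules of the two sides at ωB97M-V/def2-TZVP//B3LYP-D3(BJ)/def2-SVP in the gas phase. The blind forecast of -6.0 kcal/mol for the reaction energy in electronic energy between the separate, relaxed molecules of the two sides at ωB97M-V/def2-TZVP//B3LYP-D3(BJ)/def2-SVP in the gas phase came out 8.6 kcal/mol too low.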